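`CC(C)(C)/[CH:2]=[CH:8]/[CH2:6][SiH:9](C)C>>CC(C)(C)[C@H:2]([SiH:9](C)C)[CH:8]=[CH2:6]`

`C[SiH:9](C)[CH2:6]/[CH:8]=[CH:2]/c1cc(F)cc(F)c1>>C[SiH:9](C)[C@H:2](c1cc(F)cc(F)c1)[CH:8]=[CH2:6]`

The two reactions drawn here belong to one class: read from left to right, each is a 1,3-silyl shift of an allylsilane.

Same in both: a three-carbon allyl unit, C6, C8 and C2, carrying a dimethylsilyl group. Si9 holds two methyl groups and one hydrogen, and all three stay on it from reactant to product. In each reactant Si9 sits on C6, a methylene carbon. C6 is singly bonded to C8, and C8 and C2 share the double bond. C8 carries one hydrogen; C2 carries one hydrogen plus the group that varies. The bond changes are the same for the tert-butyl member and the 3,5-difluorophenyl member: Si9-C2 forms and Si9-C6 breaks, C6-C8 rises to a double bond, and C8-C2 drops to a single bond. The one change between the members is the group on C2: a tert-butyl group in the tert-butyl member, a phenyl ring bearing two fluorines in the 3,5-difluorophenyl member. That group sits directly on a reacting atom, the one that gains the bond to silicon. Each product has Si9 on C2, which now bears hydrogen, Si9, the varied group and a vinyl group made of C8 and C6. C2 is a stereocentre there, drawn as one enantiomer.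

Gaps of 1.0 kcal/mol or less are left uncalled; the geometries come from B3LYP-D3(BJ)/def2-SVP for both levels; a barrier means, for both members, the height above the reactant at its lowest located minimum; the numbers compared are electronic energies in the gas phase.

The barriers at B3LYP/def2-SVP are 55.0 kcal/mol for the tert-butyl member and 50.0 kcal/mol for the 3,5-difluorophenyl member; the 3,5-difluorophenyl member's is the lower by 5.0 kcal/mol.

At B3LYP-D3(BJ)/def2-SVP the calculation gives 52.1 kcal/mol for the tert-butyl member and 47.5 kcal/mol for the 3,5-difluorophenyl member; between the two lies a gap of 4.6 kcal/mol, the 3,5-difluorophenyl member being the lower.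

From B3LYP/def2-SVP to B3LYP-D3(BJ)/def2-SVP the tert-butyl member's barrier moves by -2.9 kcal/mol and the 3,5-difluorophenyl member's by -2.5 kcal/mol: the gap (the 3,5-difluorophenyl member's barrier less the tert-butyl member's) goes from -5.0 kcal/mol to -4.6 kcal/mol and so moves by 0.4 kcal/mol.

With 245 pairs of 186 reactions of this class counted, barriers move by 2.0 kcal/mol in the median, gaps by 0.4 kcal/mol, each taken without its sign; in eight of ten pairs the gap moves by 0.8 kcal/mol at most; of the 158 pairs whose gap is called at B3LYP/def2-SVP, the order is kept at B3LYP-D3(BJ)/def2-SVP by 145, turned round by none and too close to call for 13; the count holds this pair too.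

With a further pair of the class in view, take the gap at B3LYP/def2-SVP as the estimate of the gap at B3LYP-D3(BJ)/def2-SVP, usually to within 0.8 kcal/mol; against a gap's 0.4 kcal/mol, a barrier's own median move is 2.0 kcal/mol: twice as much or more; none of these numbers says how accurate either level is.

This pair's own move of the gap, 0.4 kcal/mol, lies within the 0.8 kcal/mol of eight in ten; the 3,5-difluorophenyl member has the lower barrier at B3LYP/def2-SVP and at B3LYP-D3(BJ)/def2-SVP alike: the order holds.

How often such an estimate holds was counted on some computed cases of the class; for further cases it may hold less often.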